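Notes for later, on this step. Start from the drawing: `C[C:9](C)=[O+:8][O-:4].Fc1cc(F)cc(C[OH:3])c1>>C[C:9](C)([O:8][OH:4])[O:3]Cc1cc(F)cc(F)c1`. On the left, C9 carries two methyl groups and is double-bonded to O8. O8 bears the formal positive charge and is joined to O4, which bears the formal negative charge. The partner is `[OH:3]Cc1cc(F)cc(F)c1`. In it, O3 carries H3 and sits on a methylene group, and that methylene group sits on a benzene ring. The ring has six carbon atoms; two of them carry fluorine, and each of those is meta to the ring carbon that holds the methylene group. As drawn, from left to right, this step is a gas-phase addition of the O-H bond of a single water or alcohol molecule across a carbonyl oxide.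

Now the bookkeeping. Two bonds form, C9-O3 and O4-H3, and one breaks, O3-H3. C9-O8 drops to a single bond. O4 sits two bonds away from C9, through O8. H3 moves from O3 to O4, and O3 attaches to C9. The product as drawn is `C[C:9](C)([O:8][OH:4])[O:3]Cc1cc(F)cc(F)c1`: C9 keeps its two methyl groups and holds O3 and O8, and the former H3 sits on O4. The formal charges on O8 and O4 are gone.

Conventions, for when I reread this. What follows is electronic energy at B3LYP-D3(BJ)/def2-SVP in the gas phase wherever nothing else is named, with each barrier counted from the complex of the two partners. By bond order is meant the Wiberg bond order in the IAO basis, by charge the IAO charge.

The path has a single stage. Where on the path does the transition state lie? The transition state lies at 34% of the stretch of the path in which the bonds change. Look there at the three drawn bonds, C9-O3, O4-H3 and O3-H3. 34% into the stretch of the path in which the bonds change, the electronic energy at B3LYP-D3(BJ)/def2-SVP in the gas phase stands at 13.6 kcal/mol above the complex of the two partners; C9-O3 is 2.02 Å long (bond order 0.33), O4-H3 is 1.35 Å long (0.35), O3-H3 is 1.13 Å long (0.54). The climb comes out as a 13.6 kcal/mol barrier in electronic energy above the complex of the two partners at B3LYP-D3(BJ)/def2-SVP in the gas phase. Beside it stands a 14.8 kcal/mol barrier in electronic energy above the complex of the two partners at ωB97M-V/def2-TZVP//B3LYP-D3(BJ)/def2-SVP in the gas phase.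

How far have the bond changes come at that saddle point? Judged by how far the bond changes have come at the transition state, 31% on average (under 40% early, over 60% late), the transition state is early; the per cent of the stretch says where it lies on the way, which is another measure.

H3 is shared between two oxygens on this path. Do O4-H3 and O3-H3 change together or one after the other? Along the path O4-H3 and O3-H3 change together. In the calculation, at the transition state, O4-H3 and O3-H3 are about equally far along. And where does C9-O3 reach the midpoint of its change? C9-O3 reaches half of its change at 43% of the stretch of the path in which the bonds change.

Now C9-O3, O4-H3 and O3-H3 once more, at the last point worth noting down. 95% into the stretch of the path in which the bonds change, the electronic energy at B3LYP-D3(BJ)/def2-SVP in the gas phase stands at 12.1 kcal/mol below the complex of the two partners; C9-O3 is 1.49 Å long (bond order 0.88), O4-H3 is 0.98 Å long (0.78), O3-H3 is 1.74 Å long (0.09). At 95% of that stretch the path is not yet at its end: the energy there lies 7.6 kcal/mol above the minimum at the product end of the path. The calculation gives a -19.7 kcal/mol reaction energy in electronic energy between the minima at the two ends of the path at B3LYP-D3(BJ)/def2-SVP in the gas phase.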